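`C[C@:1]1(c2ccccc2F)[CH2:3][CH:5]=[N:7]1>>C/[C:1](c1ccccc1F)=[N:7]/[CH:5]=[CH2:3]`

`Cc1ccc([C@@:1]2(C)[CH2:3][CH:5]=[N:7]2)cc1>>Cc1ccc(/[C:1](C)=[N:7]\[CH:5]=[CH2:3])cc1`

Taken from left to right as drawn, the one reaction is a four-electron ring opening of a 1-azetine and so is the other.

One group changes between the two structures: the 2-fluorophenyl group of the 2-fluorophenyl member stands in the place of the 4-methylphenyl group of the 4-methylphenyl member. On the left-hand side of each reaction is a ring made up of C1, C3, C5 and N7, in which C1 bears the changed group. On the right-hand side of each is an open chain that runs from the methylene end at C3 through C5 and N7 to C1, and the ring is gone. C3-C1 breaks. C3-C5 rises to a double bond. N7-C1 rises to a double bond. C5-N7 drops to a single bond. On both sides, the changed group is bonded directly to C1, an atom whose bonds change. The atoms that tell the two groups apart stand further off. The fluorine is on the aromatic carbon adjacent to the one bonded to C1, and the methyl of the 4-methylphenyl group is on the aromatic carbon opposite the one bonded to C1.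

A difference of 1.0 kcal/mol or less is too close to call; above that, the lower reaction energy is the more negative or less positive one; one definition serves both members: right-hand side less left-hand side, taken between the reactant and the product, each at its lowest located minimum; the four numbers rest on the structures optimised at B3LYP-D3(BJ)/def2-SVP; only the level changes; the reaction energies stay electronic and in the gas phase.

The 2-fluorophenyl member has a reaction energy of -8.6 kcal/mol at B3LYP-D3(BJ)/def2-SVP, the 4-methylphenyl member one of -10.2 kcal/mol; the difference comes to 1.6 kcal/mol, and the lower value belongs to the 4-methylphenyl member.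

For the reaction energy at ωB97M-V/def2-TZVP the calculation returns -3.4 kcal/mol for the 2-fluorophenyl member and -4.8 kcal/mol for the 4-methylphenyl member: the 4-methylphenyl member is lower in reaction energy by 1.4 kcal/mol.

Subtracting the 2-fluorophenyl member's reaction energy from the 4-methylphenyl member's gives the energy of a formal exchange: the 4-methylphenyl member's reaction forwards, the 2-fluorophenyl member's backwards.

Putting ωB97M-V/def2-TZVP in place of B3LYP-D3(BJ)/def2-SVP shifts the 2-fluorophenyl member's reaction energy by +5.2 kcal/mol and the 4-methylphenyl member's by +5.4 kcal/mol; that takes the difference from -1.6 kcal/mol to -1.4 kcal/mol: a change of 0.2 kcal/mol.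

From 336 reactions of this class 399 pairs were formed and counted: signs aside, the median is 5.2 kcal/mol for a reaction energy's shift and 0.8 kcal/mol for a difference's change, and 1.6 kcal/mol bounds the change in eight pairs out of ten; for the 308 pairs that can be ranked at B3LYP-D3(BJ)/def2-SVP, the ranking at ωB97M-V/def2-TZVP is the same in 261, reversed in none and too close to call in 47; this pair was itself counted.

On a further pair from this class, the difference at B3LYP-D3(BJ)/def2-SVP serves as the estimate at ωB97M-V/def2-TZVP, to within 1.6 kcal/mol eight times out of ten; in 261 of the 308 ranked pairs the lower member stays the same; one reaction energy alone shifts by 5.2 kcal/mol in the median, at least double the 0.8 kcal/mol of a difference; agreement between the two settings is counted; the accuracy of either level is a separate matter.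

In this pair the difference changes by 0.2 kcal/mol, within the rule's 1.6 kcal/mol; the ranking is the same both times: the 4-methylphenyl member lies lower at B3LYP-D3(BJ)/def2-SVP and at ωB97M-V/def2-TZVP.

How often such an estimate holds was counted on some computed cases of the class; for further cases it may hold less often.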